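Student: If a paper quotes one barrier for this cycloaddition, how far does that number differ once the level of theory is another one?

Tutor: Let us start from the structures as drawn. The first molecule, `CS[c:3]1o[cH:6][cH:9][cH:7]1`, is a five-membered ring with one oxygen atom. C3 carries a methylsulfanyl group and is bonded to the ring oxygen; C6, on the other side of that oxygen, carries only hydrogen. Between them run C7 and C9. The second molecule, `C/[CH:8]=[CH:1]/C#N`, has one carbon-carbon double bond, with a methyl group on C8 and the cyano group on C1.

In the product `CS[C@@:3]12O[C@@H:6]([CH:9]=[CH:7]1)[C@@H:8](C)[C@@H:1]2C#N` two new bonds are drawn. C3-C1 forms, which puts the carbon with the cyano group next to the carbon with the sulfur substituent. C6-C8 forms, which puts the carbon with the methyl group next to the unsubstituted end. C3-C7 drops to a single bond, C9-C6 drops to a single bond, C1-C8 drops to a single bond, and C7-C9 rises to a double bond. At the saddle point the reacting atoms form a ring of six atoms, and its shape is exo.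

How high is the barrier, and what does the reaction release? A convention is needed before any energy: what follows is electronic energy at B3LYP-D3(BJ)/def2-SVP in the gas phase wherever nothing else is named, with each barrier counted from the separated molecules. On its own optimised structures the calculation finds a barrier of 14.7 kcal/mol in electronic energy above the separated molecules at B3LYP-D3(BJ)/def2-SVP in the gas phase. Across the whole step it has a -6.1 kcal/mol reaction energy in electronic energy between the separate, relaxed molecules of the two sides at B3LYP-D3(BJ)/def2-SVP in the gas phase.

Every other level is a single point on those same optimised structures. What do they say, taken by name? Begin with the two levels that share one functional name and differ in basis set. With the split-valence basis set comes a barrier of 11.7 kcal/mol in electronic energy above the separated molecules at PBE0-D3(BJ)/def2-SVP//B3LYP-D3(BJ)/def2-SVP in the gas phase. As a shift, going from B3LYP-D3(BJ)/def2-SVP to PBE0-D3(BJ)/def2-SVP//B3LYP-D3(BJ)/def2-SVP, in electronic energy in the gas phase, lowers the barrier, counted from the separated molecules, by 3.0 kcal/mol. With the triple-zeta basis set comes a barrier of 14.9 kcal/mol in electronic energy above the separated molecules at PBE0-D3(BJ)/def2-TZVP//B3LYP-D3(BJ)/def2-SVP in the gas phase. Here going from B3LYP-D3(BJ)/def2-SVP to PBE0-D3(BJ)/def2-TZVP//B3LYP-D3(BJ)/def2-SVP, in electronic energy in the gas phase, moves the barrier, counted from the separated molecules, by 0.2 kcal/mol, which counts as about the same.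

Next in line stands a barrier of 18.2 kcal/mol in electronic energy above the separated molecules at M06-2X/6-311+G(d,p)//B3LYP-D3(BJ)/def2-SVP in the gas phase. For this one, going from B3LYP-D3(BJ)/def2-SVP to M06-2X/6-311+G(d,p)//B3LYP-D3(BJ)/def2-SVP, in electronic energy in the gas phase, raises the barrier, counted from the separated molecules, by 3.6 kcal/mol.

Two range-separated names remain. For one of them, going from B3LYP-D3(BJ)/def2-SVP to ωB97X-D/def2-SVP//B3LYP-D3(BJ)/def2-SVP, in electronic energy in the gas phase, raises the barrier, counted from the separated molecules, by 3.9 kcal/mol. For the other, going from B3LYP-D3(BJ)/def2-SVP to ωB97M-V/def2-TZVP//B3LYP-D3(BJ)/def2-SVP, in electronic energy in the gas phase, raises the barrier, counted from the separated molecules, by 6.2 kcal/mol.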